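In `C[C@@H:9]1[C:6](C2CC2)=[CH:2][CH2:4][S:8]1(=O)=O>>C/[CH:9]=[C:6](\C1CC1)[CH:2]=[CH2:4].O=[S:8]=O`, the bonds to account for are C9-S8 and C4-S8, which break, and C9-C6, C2-C4 and C6-C2, which change their order. As drawn, from left to right, this step is a cheletropic loss of sulfur dioxide from a 3-sulfolene to a diene. The reactant, `C[C@@H:9]1[C:6](C2CC2)=[CH:2][CH2:4][S:8]1(=O)=O`, is a five-membered ring made of S8, C9, C6, C2 and C4, and every one of these ring atoms is a reacting atom. S8 is the sulfur atom of the ring; it is bonded to C9 and C4 and carries two oxygen atoms. C9 bears a methyl group and one hydrogen, and it is a stereocentre drawn with a defined configuration. Next to it stands C6, which bears a cyclopropyl group and is joined to C2 by the double bond of the ring. C2 bears one hydrogen. C4 is a methylene carbon with two hydrogens and no further group.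

The two carbons attached to sulfur therefore differ as drawn. C9 carries the methyl group and has the cyclopropyl-bearing C6 as its neighbour, whereas C4 carries hydrogens alone and has C2 as its neighbour.

Cutting C9-S8 and C4-S8 releases S8 with its two oxygen atoms as `O=[S:8]=O`. The four carbons left behind form the open chain of `C/[CH:9]=[C:6](\C1CC1)[CH:2]=[CH2:4]`, running C9, C6, C2, C4. No new bond joins atoms that were apart in the reactant: the carbon skeleton of the chain is already present in the ring, and the change among its atoms is one of bond order. C9-C6 rises to a double bond. C2-C4 rises to a double bond. C6-C2 drops to a single bond. The double bond of the ring has thus given way to two double bonds at the ends of the chain, with C4 as a methylene end.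

The groups stay where they were: the methyl group on C9 and the cyclopropyl group on C6, whose three-membered ring appears intact on both sides of the equation. C9 ends as a doubly bonded carbon with one hydrogen. Its stereocentre is gone, and the C9-C6 double bond is drawn with a defined geometry.

Counted from the minimum at the reactant end of the path, the energies are electronic, at B3LYP-D3(BJ)/def2-SVP in the gas phase; how far a bond has come is measured by the share made of its change in Wiberg bond order from end to end of the path. This step's barrier is 18.2 kcal/mol and its reaction energy +2.5 kcal/mol. At the saddle point C9-S8 measures 2.17 Å (bond order 0.42) and C4-S8 measures 2.43 Å (bond order 0.29). The 408 steps of its class, computed alike, have a median of 54% for how far the two breaking bonds have come at the saddle point, and eight of ten lie between 50% and 58%; here it is 54% on the mean: this step lies inside that span. Of these steps the half with a reaction energy of +1.1 kcal/mol or under has its saddle points at a median of 54%, the other half at 55%: within a point of each other: in this class the two halves do not part; this step is of the half with the higher reaction energies. Three classes computed alike, in the order of their median reaction energies, each with that median and with the median of how far the bonds have come at its saddle points: a 1,3-dipolar cycloaddition of a nitrile imine to an alkene, 273 steps: -56.0 kcal/mol, 23%; a 6 pi electrocyclic ring closure, 174 steps: -22.7 kcal/mol, 40%; this step's class, 408 steps: +1.1 kcal/mol, 54%. Within 4 points of the median of this step's class: there lie eight of ten or more of its steps, and so much a next step of the class has to allow for. With the geometries unchanged, a better level, ωB97M-V/def2-TZVP, gives this step a barrier of 32.9 kcal/mol and a reaction energy of +16.4 kcal/mol. At ωB97M-V/def2-TZVP the median reaction energy for this step's class would be about +14 kcal/mol in place of +1.1 kcal/mol.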